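`CCC[CH2:5][OH:3].C1CC[C:7](=[O:1])C1`

The alcohol carbon C5 carries a propyl chain, the hydroxyl oxygen O3 and the hydrogen H5, and O3 in turn carries H3. The partner is a ketone: C7 stands in a five-membered ring of carbons and is double-bonded to O1. The reaction as drawn is `CCC[CH2:5][OH:3].C1CC[C:7](=[O:1])C1>>CCC[CH:5]=[O:3].C1CC[CH:7]([OH:1])C1`. Two bonds form, H5-C7 and H3-O1. Two bonds break, H5-C5 and O3-H3. C5-O3 rises to a double bond, and C7-O1 drops to a single bond. The step drawn here, read from left to right, is an uncatalysed transfer of two hydrogens from an alcohol to a carbonyl group.

From the structures one would expect no help from a metal or an acid in polarizing the carbonyl group or in holding the two partners together. The transition state should be partly charge-separated, with hydride-like character developing on H5. The forecaster argued that the gas phase would offer that polarity no stabilization. The propyl group on C5 was expected to give little help. Moving C7 from trigonal to tetrahedral should lower the barrier only marginally. For the overall energy, the forecaster reasoned that a ketone carbonyl would draw stabilization from two alkyl groups and that an aldehyde would have only one. Oxidizing the primary alcohol should then cost more than reducing the ketone would return. The forecaster thought that relief at the five-membered ring might partly compensate (probably a mistaken premise, since making C7 tetrahedral adds eclipsing strain in such a ring), but that the step should still end uphill.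

How high is the saddle point? The setting, unless another is named: electronic energy, ωB97M-V/def2-TZVP//B3LYP-D3(BJ)/def2-SVP, the gas phase, with a barrier measured from the separated molecules. The calculation finds a 30.6 kcal/mol barrier above the separated molecules, in electronic energy at ωB97M-V/def2-TZVP//B3LYP-D3(BJ)/def2-SVP in the gas phase. Concerning the climb, the blind forecast of 38.0 kcal/mol for the barrier in electronic energy above the separated molecules at ωB97M-V/def2-TZVP//B3LYP-D3(BJ)/def2-SVP in the gas phase proved 7.4 kcal/mol too high.

How does that number depend on the level of theory? On the geometries optimised at B3LYP-D3(BJ)/def2-SVP, the saddle point's and those of the minima on both sides, the barrier in electronic energy above the separated molecules in the gas phase comes to 22.6 kcal/mol at B3LYP-D3(BJ)/def2-SVP, 29.6 kcal/mol at M06-2X/6-311+G(d,p), 29.2 kcal/mol at ωB97X-D/def2-TZVP and 30.6 kcal/mol at ωB97M-V/def2-TZVP. Two of these changes can be stated as shifts. In electronic energy in the gas phase, the change from B3LYP-D3(BJ)/def2-SVP to M06-2X/6-311+G(d,p)//B3LYP-D3(BJ)/def2-SVP raises the barrier, counted from the separated molecules, by 7.0 kcal/mol. In electronic energy in the gas phase, the change from B3LYP-D3(BJ)/def2-SVP to ωB97X-D/def2-TZVP//B3LYP-D3(BJ)/def2-SVP raises the barrier, counted from the separated molecules, by 6.6 kcal/mol.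

Continuum solvent models come last, with two solvents and two models of each. The barrier, counted from the separated molecules, rises by 2.2 kcal/mol on the way from the gas phase into a conductor-like polarizable continuum model of acetonitrile, at B3LYP-D3(BJ)/def2-SVP, in electronic energy. With the second model of that solvent, the barrier, counted from the separated molecules, rises by 1.8 kcal/mol on the way from the gas phase into the SMD (solvation model based on density) continuum model of acetonitrile, at B3LYP-D3(BJ)/def2-SVP, in electronic energy. The other solvent comes next. The barrier, counted from the separated molecules, rises by 1.3 kcal/mol on the way from the gas phase into a conductor-like polarizable continuum model of toluene, at B3LYP-D3(BJ)/def2-SVP, in electronic energy. Its second model completes the set: the barrier, counted from the separated molecules, rises by 1.6 kcal/mol on the way from the gas phase into the SMD (solvation model based on density) continuum model of toluene, at B3LYP-D3(BJ)/def2-SVP, in electronic energy.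

The step leads on to the aldehyde and the ring alcohol. The path shows a reaction energy that comes to 6.7 kcal/mol between the minima at the two ends of the path, in electronic energy at ωB97M-V/def2-TZVP//B3LYP-D3(BJ)/def2-SVP in the gas phase. The same path carries a reaction energy that comes to 6.5 kcal/mol between the minima at the two ends of the path, in electronic energy at B3LYP-D3(BJ)/def2-SVP in the gas phase. The step also has a reaction energy that comes to 5.7 kcal/mol between the separate, relaxed molecules of the two sides, in electronic energy at ωB97M-V/def2-TZVP//B3LYP-D3(BJ)/def2-SVP in the gas phase. The blind forecast of 4.0 kcal/mol for the reaction energy in electronic energy between the separate, relaxed molecules of the two sides at ωB97M-V/def2-TZVP//B3LYP-D3(BJ)/def2-SVP in the gas phase proved 1.7 kcal/mol too low, which counts as a hit.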